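The groups around the reacting atoms can be read straight off the drawing: `[CH2:4]=[CH:1]CN(C(=O)c1ncoc1C)c1c(cc(c[c:7]1)N1C(c2c(c(C)ccc2)C1=O)=O)F>>c12C(N(C(=O)c1c(ccc2)C)c1cc(F)c2[c:7]([C@@H:1]([CH2:4])CN2C(=O)c2ncoc2C)c1)=O`. C7 is the aryl carbon with the unpaired electron. On one side of it stands the ring carbon that carries the amide nitrogen, and that nitrogen holds both the allyl group and the carbonyl group of the methyl oxazole. On the other side of C7 stands a ring carbon bearing hydrogen. The fluorine sits on the aryl ring next to the carbon with the amide nitrogen, and the imide nitrogen is attached to the aryl ring as well. In the allyl group, C1 is the inner alkene carbon, joined to the methylene on the amide nitrogen, and C4 is the terminal methylene. In kind, the step is an attack of an aryl radical on an allyl group that makes a five-membered ring. C1-C7 forms, and C4-C1 falls to a single bond. In the product the unpaired electron sits on C4, and C1 is a stereocentre as drawn.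

How far apart are C1 and C7 at the saddle? And how long is C4-C1 there, set beside the reactant and the product? The calculation finds C4-C1 measuring 1.32 Å in the path's first minimum. Between the reacting carbons stands C1-C7 measuring 2.33 Å at the transition state, with C4-C1 at 1.34 Å in the transition structure. The closed structure has C1-C7 of length 1.52 Å at the path's end, beside a C4-C1 length of 1.48 Å at the product end of the path.

What is the barrier, and where does the step finish? For the energies, the scale is gas-phase free energy (Grimme's treatment of low modes, at 298 K and 1 atm), from the starting minimum. Behind both geometries and energies stands a neural network potential, OrbMol v2. The ring closure faces a barrier that comes to 2.5 kcal/mol. The step as a whole has a reaction energy of -34.3 kcal/mol between the two end minima. The path began from one starting conformer. The potential was built to copy ωB97M-V/def2-TZVPD.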